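`COC(=O)[N-:3][N+:8](C)=[CH2:2].CC(C)[C:9]#[CH:7]>>COC(=O)[N:3]1[N:8](C)[CH2:2][C:9](C(C)C)=[CH:7]1`

`COC(=O)[N-:3][N+:8](C)=[CH2:2].c1ccc([C:9]#[CH:7])nc1>>COC(=O)[N:3]1[N:8](C)[CH2:2][C:9](c2ccccn2)=[CH:7]1`

The pair shown is made of two reactions of a single class: each time, from left to right as drawn, a 1,3-dipolar cycloaddition of an azomethine imine to an alkyne.

Same in both: the left-hand side holds one azomethine imine, with N3 formally negative and carrying the methoxycarbonyl group, N8 formally positive and carrying a methyl group, and C2 a methylene end double-bonded to N8. Beside it stands a terminal alkyne, with hydrogen on C7 and the substituent on C9. The right-hand side of each reaction is a single neutral molecule, a five-membered ring running N3, N8, C2, C9, C7 and back to N3. Two bonds are new on the right: C2-C9 and N3-C7. No pair of atoms comes apart, but two drawn bonds change: C2-N8 drops to a single bond, and C9-C7, triple on the left, is double on the right. The formal charges on N3 and N8 are gone.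

Now the one change between the two. The group on C9 is an isopropyl group, joined through its branching carbon, in the isopropyl member, and a pyridine ring, joined through the carbon next to the ring nitrogen, in the 2-pyridyl member. On the left, this group sits directly on the alkyne carbon C9. On the right, it sits on that same atom, now a ring carbon bonded to C2 and double-bonded to C7. Either way, it stands on an atom whose bonds change.

Reaction energies are ranked with their signs, the more negative being the lower, and not ranked at 1.0 kcal/mol or less apart; the four numbers rest on the structures optimised at B3LYP-D3(BJ)/def2-SVP, on which the harmonic frequencies are computed at the same level; a reaction energy is, for both members, the difference between the separate, relaxed molecules of the two sides, left-hand side subtracted from right-hand side; the level B3LYP-D3(BJ)/def2-SVP and the gas phase are common to the four reaction energies; a molecule's zero-point-corrected energy takes in, beside the electronic energy, the energy that its harmonic vibrations keep at absolute zero.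

In electronic energy, -67.9 kcal/mol is computed as the reaction energy of the isopropyl member, -69.9 kcal/mol as that of the 2-pyridyl member; the two differ by 2.0 kcal/mol, with the 2-pyridyl member the lower.

For the reaction energy in the zero-point-corrected energy the calculation returns -63.5 kcal/mol for the isopropyl member and -65.7 kcal/mol for the 2-pyridyl member; the 2-pyridyl member's reaction energy is the lower of the two, by 2.2 kcal/mol.

On paper, the 2-pyridyl member's reaction forwards and the isopropyl member's backwards add up to an exchange, whose energy is the 2-pyridyl member's reaction energy less the isopropyl member's.

On going from electronic energy to the zero-point-corrected energy the reaction energy of the isopropyl member shifts by +4.4 kcal/mol, the one of the 2-pyridyl member by +4.2 kcal/mol: the difference goes from -2.0 kcal/mol to -2.2 kcal/mol, a change of 0.2 kcal/mol.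

Within the class (263 counted pairs from 257 reactions), a pair's difference changes by a median of 0.1 kcal/mol, against 4.4 kcal/mol for a reaction energy alone, both as sizes; in eight pairs out of ten the change is 0.3 kcal/mol or less; a lower member can be named in electronic energy in 197 pairs: in the zero-point-corrected energy the same member is lower in 194, the other in none, and the call is too close in 3; this pair is one of the pairs counted for the class.

If a further pair from the class is to be judged, take the difference in the zero-point-corrected energy to be its value in electronic energy: within 0.3 kcal/mol of that value eight times out of ten; the lower member stays the lower in 194 of 197 pairs that can be ranked; single reaction energies are shifted at least twice as much, 4.4 kcal/mol against 0.1 kcal/mol in the median; the accuracy of the harmonic treatment is not what these counts test.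

The rule, applied to this pair, misses by 0.2 kcal/mol, within the 0.3 kcal/mol allowed; the ranking is the same both times: the 2-pyridyl member lies lower in electronic energy and in the zero-point-corrected energy.

How often such an estimate holds was counted on some computed cases of the class; for further cases it may hold less often.

With the geometries unchanged, a better level, ωB97M-V/def2-TZVP, gives electronic reaction energies of -66.3 kcal/mol for the isopropyl member and -66.9 kcal/mol for the 2-pyridyl member. By those values the two reaction energies are too close to rank. With zero-point energy, by the same corrections as above, they become -61.9 kcal/mol for the isopropyl member and -62.7 kcal/mol for the 2-pyridyl member, so there the two reaction energies are too close to rank.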